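Student: How does this ring get built from these two molecules, and how high is the climb on the way?

Tutor: Let us go through it step by step, starting from the drawing alone. The reaction is `C[N-:4][N+:6]#[C:7]C(F)(F)F.CCOC[C:9]#[CH:2]>>CCOC[c:9]1[c:7](C(F)(F)F)[n:6][n:4](C)[cH:2]1`. As drawn, from left to right, this step is a 1,3-dipolar cycloaddition of a nitrile imine to an alkyne.

Look at what sits on the reacting atoms. In the nitrile imine, N4 carries a methyl group and the formal negative charge. N6, its neighbour, carries the formal positive charge and is joined by a triple bond to C7, and C7 carries the trifluoromethyl group. In the alkyne, the triple bond joins C9 and C2. C9 carries the ethoxymethyl group through its methylene carbon, and C2 is the terminal carbon, with one hydrogen on it.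

Two bonds form: C7-C9 and N4-C2. The product holds a ring of five atoms. Going round it we meet N4, N6, C7, C9 and C2, and then N4 again. The trifluoromethyl group stands on a ring carbon next to the carbon with the ethoxymethyl group, and the methyl group stands on a ring nitrogen next to the carbon with the one ring hydrogen. C7-N6 and C9-C2 are drawn as triple bonds in the reactants; in the product both are bonds of the ring.

Now we need the terms of the calculation. Unless something else is named, barriers are counted from the complex of the two partners and given in electronic energy, in the gas phase, at B3LYP-D3(BJ)/def2-SVP. In the same way, charges are IAO charges and bond orders are Wiberg bond orders in the IAO basis.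

Where does the transition state lie? The transition state lies at 21% of the stretch of the path in which the bonds change. How high is the climb to reach it? The calculation gives a barrier that comes to 10.1 kcal/mol above the complex of the two partners, in electronic energy at B3LYP-D3(BJ)/def2-SVP in the gas phase. Beside that stands a barrier that comes to 11.7 kcal/mol above the complex of the two partners, in electronic energy at ωB97M-V/def2-TZVP//B3LYP-D3(BJ)/def2-SVP in the gas phase.

How far have the two forming bonds come at that point? The two forming bonds have made 15% of their change in bond order at the transition state, on average: by that measure (under 40% early, over 60% late) it is early; where it lies on the way, in per cent of the stretch, is another measure. The path runs in one stage.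

Keep your eye on C7-C9 and N4-C2: at 26% of the stretch of the path in which the bonds change, the electronic energy at B3LYP-D3(BJ)/def2-SVP in the gas phase is 9.8 kcal/mol above the complex of the two partners, with C7-C9 at 2.30 Å (bond order 0.26), N4-C2 at 2.38 Å (0.23). Then read C7-C9 and N4-C2 once more: at 98% of that stretch the energy is -85.8 kcal/mol, with C7-C9 at 1.47 Å (bond order 1.23), N4-C2 at 1.41 Å (1.20).

From the point at 98% of that stretch the energy has 25.4 kcal/mol yet to fall to the minimum at the product end of the path. For the step as a whole, the calculation has a reaction energy that comes to -111.2 kcal/mol between the minima at the two ends of the path, in electronic energy at B3LYP-D3(BJ)/def2-SVP in the gas phase.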